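`C/[CH:7]=[CH:5]/[CH:2]=[CH:11]\[CH:1]=[CH:4]/[CH3:9]>>C[CH2:7]/[CH:5]=[CH:2]\[CH:11]=[CH:1]/[CH:4]=[CH2:9]`

`C[Si](C)(C)/[CH:7]=[CH:5]/[CH:2]=[CH:11]\[CH:1]=[CH:4]/[CH3:9]>>C[Si](C)(C)[CH2:7]/[CH:5]=[CH:2]\[CH:11]=[CH:1]/[CH:4]=[CH2:9]`

Read from left to right, both reactions drawn here are of one class: each is a [1,7]-sigmatropic hydrogen shift.

The single change between the two structures lies on C7: the methyl member carries a methyl group there, and the trimethylsilyl member carries a trimethylsilyl group, bonded to C7 through its silicon atom. The rest of the two drawings is identical. Each reactant is an open chain that runs C7, C5, C2, C11, C1, C4, C9, with conjugated double bonds between C7 and C5, C2 and C11, and C1 and C4. C9, at the opposite end of the chain, is a methyl carbon, and H9 is one of its hydrogens. In both reactions the H9-C9 bond breaks and the H9-C7 bond forms. C9-C4, C1-C11 and C2-C5 each rise to a double bond. C4-C1, C11-C2 and C5-C7 each drop to a single bond. The varied group thus sits directly on an atom that gains a bond, the carbon that receives H9. Each product is again a conjugated triene, now ending in a methylene group at C9. At its other end, C7 is a saturated carbon bearing two hydrogens, the former H9 among them. That end is an ethyl group in the methyl member and a trimethylsilylmethyl group in the trimethylsilyl member.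

Two barriers that lie 1.0 kcal/mol or less apart count as too close to call; the two barriers have the same kind of zero: the reactant at its lowest located minimum; the numbers compared are electronic energies in the gas phase; no structure is optimised anew for either level: the geometries are those of B3LYP-D3(BJ)/def2-SVP.

At B3LYP/def2-SVP the calculation gives 27.6 kcal/mol for the methyl member and 26.7 kcal/mol for the trimethylsilyl member; the gap, 0.9 kcal/mol, is too close to call.

The methyl member comes to a barrier of 24.5 kcal/mol at B3LYP-D3(BJ)/def2-SVP, the trimethylsilyl member to one of 22.7 kcal/mol; the gap is 1.8 kcal/mol, and the lower barrier is the trimethylsilyl member's.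

Set against B3LYP/def2-SVP, B3LYP-D3(BJ)/def2-SVP moves the methyl member's barrier by -3.1 kcal/mol and the trimethylsilyl member's by -4.0 kcal/mol; taken as the trimethylsilyl member's barrier less the methyl member's, the gap is -0.9 kcal/mol at B3LYP/def2-SVP and -1.8 kcal/mol at B3LYP-D3(BJ)/def2-SVP, a move of 0.9 kcal/mol.

Across 169 counted pairs of 71 reactions in this class, barriers move by 2.3 kcal/mol in the median, gaps by 0.3 kcal/mol, each taken without its sign; in eight of ten pairs the gap moves by 0.5 kcal/mol at most; of the 97 pairs whose gap is called at B3LYP/def2-SVP, the order at B3LYP-D3(BJ)/def2-SVP is the same in 91, the reverse in 1 and too close to call in 5; this pair is among those counted.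

With a further pair of the class in view, take the gap at B3LYP/def2-SVP as the estimate of the gap at B3LYP-D3(BJ)/def2-SVP, usually to within 0.5 kcal/mol; a barrier by itself moves by 2.3 kcal/mol in the median, at least twice as far as a gap (0.3 kcal/mol); these numbers are on the change of level alone, not on how true either level is.

This pair's own move of the gap, 0.9 kcal/mol, lies beyond the 0.5 kcal/mol that covers eight cases of ten; at B3LYP/def2-SVP the two are too close to call; at B3LYP-D3(BJ)/def2-SVP the trimethylsilyl member has the lower barrier.

How often such an estimate holds was counted on some computed cases of the class; for further cases it may hold less often.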